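At the reactant end of the path the molecule is an open chain: `C/[CH:3]=[CH:1]/[N-:5][N+:2]#[C:9]c1cc(F)cc(F)c1`. Read it from the left, as you would any substrate. C3 carries a methyl group and is double-bonded to C1. C1 is singly bonded to N5, which carries the negative charge. N5 is singly bonded to N2, which carries the positive charge. N2 is triple-bonded to C9, and C9 holds the aryl ring with its two fluorine atoms.

The structure at the other end of the path is `C[C@@H:3]1[CH:1]=[N:5][N:2]=[C:9]1c1cc(F)cc(F)c1`. The drawing shows a five-membered ring with two carbon-nitrogen double bonds in it and the methyl group on the one saturated ring carbon. Going through the two drawings bond by bond, one new bond forms, C9-C3, and it closes the ring. N5-C1 rises to a double bond. C1-C3 drops to a single bond. C9-N2 is drawn triple on the left and double on the right. The drawing on the right carries no formal charges.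

The step drawn here, read from left to right, is a 1,5-electrocyclisation of an N-vinyl nitrile imine.

What a chemist wants from here is the cost of closing the ring and the course of the new bond along the way. For what comes next, unless something else is named, an energy here is an electronic energy at B3LYP-D3(BJ)/def2-SVP in the gas phase and a barrier is counted from the minimum at the reactant end of the path. Charges are IAO charges and bond orders are Wiberg bond orders in the IAO basis.

The pair to watch is C9 and C3, the ends of the new bond. Once 26% of the stretch of the path in which the bonds change lies behind, the electronic energy at B3LYP-D3(BJ)/def2-SVP in the gas phase has come to 17.1 kcal/mol above the minimum at the reactant end of the path; C9-C3 measures 2.50 Å (bond order 0.25).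

Where does the transition state lie? The transition state comes at 33% of the stretch of the path in which the bonds change.

How high is the climb? The calculation gives a barrier that comes to 17.5 kcal/mol in electronic energy above the minimum at the reactant end of the path at B3LYP-D3(BJ)/def2-SVP in the gas phase. Beside it stands a barrier that comes to 12.8 kcal/mol in electronic energy above the minimum at the reactant end of the path at ωB97M-V/def2-TZVP//B3LYP-D3(BJ)/def2-SVP in the gas phase.

How far has the new bond come at the transition state? At the transition state the forming bond stands at 28% of its change in bond order; under 40% counts as early and over 60% as late, so it is early; the per cent of the stretch measures something else, the place on the way. In the calculation, the path runs in one stage.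

Where does the change in C9-C3 pass its midpoint? C9-C3 has made half of its change by 49% of the stretch of the path in which the bonds change.

C9 and C3 are the atoms to look at again. Once 74% of the stretch of the path in which the bonds change lies behind, the electronic energy at B3LYP-D3(BJ)/def2-SVP in the gas phase has come to 1.9 kcal/mol above the minimum at the reactant end of the path; C9-C3 measures 1.90 Å (bond order 0.80). From the point at 74% of that stretch the energy has 38.7 kcal/mol yet to fall to the minimum at the product end of the path. The step as a whole comes to a -36.8 kcal/mol reaction energy in electronic energy between the minima at the two ends of the path at B3LYP-D3(BJ)/def2-SVP in the gas phase. With the geometries unchanged, a better level, ωB97M-V/def2-TZVP, gives this step a reaction energy of -50.1 kcal/mol.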